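Let me read the drawings. The acetoxy member is `CC(=O)OC1=CCC1` and the 3-cyanophenyl member is `N#Cc1cccc(C2=CCC2)c1`. Both are four-membered rings with one double bond. The step is the same in both, and the labels run like this: `CC(=O)O[C:3]1=[CH:5][CH2:7][CH2:6]1>>CC(=O)O[C:3]([CH:5]=[CH2:7])=[CH2:6]`.

C7-C6 breaks, so the ring opens. C5-C3 drops to a single bond. C7-C5 and C3-C6 each rise to a double bond.

Now the group. It sits on C3, and C3 is itself a reacting atom. In the acetoxy member an ester oxygen is bound to C3. In the other member an aryl ring carbon is bound to C3, and the cyano group stands meta on that ring. That is the one change I have to follow.

The forecaster pictured the pi electrons spreading over C3, C5, C7 and C6 at the transition state. It reasoned that an aryl ring on C3 should stabilise that spread better than it stabilises a plain double bond. The forecaster judged that the cyano group would alter this only slightly. The forecaster reasoned that the ester oxygen would donate weakly, with its lone pair already shared with the carbonyl. It argued that such donation would help the reactant about as much as the transition state. The forecaster concluded that the 3-cyanophenyl member would open more easily, and it guessed a size for the gap.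

Energies are given in electronic energy at ωB97M-V/def2-TZVP//B3LYP-D3(BJ)/def2-SVP in the gas phase, unless something else is named, and a barrier is counted from the reactant at its lowest located minimum. On the ordering of the two members: the blind forecast that the 3-cyanophenyl member would have the lower barrier holds: the barrier in electronic energy above the reactant at its lowest located minimum at ωB97M-V/def2-TZVP//B3LYP-D3(BJ)/def2-SVP in the gas phase for the 3-cyanophenyl member, 37.1 kcal/mol, is lower than that for the acetoxy member, 38.4 kcal/mol. The blind forecast of 2.0 kcal/mol for the gap by which the 3-cyanophenyl member would lie below the other, both barriers taken in electronic energy above the reactant at its lowest located minimum at ωB97M-V/def2-TZVP//B3LYP-D3(BJ)/def2-SVP in the gas phase, came out 0.7 kcal/mol too large, which counts as a hit.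

I fix the effect of the change as one figure. In the calculation, the barrier in electronic energy above the reactant at its lowest located minimum at ωB97M-V/def2-TZVP//B3LYP-D3(BJ)/def2-SVP in the gas phase of the acetoxy member lies 1.3 kcal/mol above that of the 3-cyanophenyl member.

Next I go to the saddle points, and I want bond orders there. By bond order is meant the Wiberg bond order in the IAO basis, at B3LYP-D3(BJ)/def2-SVP. The group stands on C3, but the bond I ask about now is C7-C6, the one that breaks. How long is it in each member, and how far has it come? The two members are about the same in the C7-C6 distance and the share of its change in bond order that C7-C6 has made, all at the transition state.

Where on the path does each saddle point sit? The transition state is central in both members.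

Now I turn to where the step ends, with the open chain in each member. The reaction energy in electronic energy between the separate, relaxed molecules of the two sides at ωB97M-V/def2-TZVP//B3LYP-D3(BJ)/def2-SVP in the gas phase for the 3-cyanophenyl member, -4.8 kcal/mol, and that for the acetoxy member, -4.9 kcal/mol, are about the same.

One check remains: the barriers at the level of the geometries. The barrier in electronic energy above the reactant at its lowest located minimum at B3LYP-D3(BJ)/def2-SVP in the gas phase for the 3-cyanophenyl member, 35.4 kcal/mol, and that for the acetoxy member, 36.1 kcal/mol, are about the same.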